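`C[Si](C)(C)C/[CH:8]=[CH:3]/[CH2:5][S@:7](C)=[O:1]`

C8-O1 has to be made and C5-S7 has to be broken in the step `C[Si](C)(C)C/[CH:8]=[CH:3]/[CH2:5][S@:7](C)=[O:1]>>C[Si](C)(C)C[C@@H:8]([O:1][S:7]C)[CH:3]=[CH2:5]`. As drawn, from left to right, this step is a [2,3]-sigmatropic rearrangement of an allylic sulfoxide or selenoxide (the Mislow-Evans type). The reactant is a sulfoxide whose sulfur, S7, carries three groups as drawn: a methyl group, the oxygen O1 and the methylene carbon C5, and the configuration at S7 is specified. C5 is joined to C3, and C3 shares a trans double bond with C8, which makes C5, C3 and C8 an allyl chain attached to sulfur through C5. C3 and C8 each bear one hydrogen. The remaining group on C8 is a methylene carbon that carries the trimethylsilyl group, and the silicon is therefore separated from C8 by that one carbon. None of the bonds of this group stands among those that change. In the reactant, O1 and C8 are unbonded ends of a chain of five atoms: O1, S7, C5, C3 and C8. C8-O1 forms as a new bond between those two ends. C5-S7 breaks, and the allyl chain is detached from sulfur at C5. C3-C5 rises to a double bond, and C8-C3 drops to a single bond. New in the product is a vinyl group made of C3 and C5, standing on C8, and the carbon-oxygen link from C8 to O1. C8 now bears O1, the vinyl group, the silylmethyl group and one hydrogen, and it is the specified stereocentre of the product. O1 is drawn singly bonded to S7, which keeps its methyl group. Counted from the reactant at its lowest located minimum; in this class one molecule passes through the saddle point; all at B3LYP-D3(BJ)/def2-SVP in the gas phase, the geometries and harmonic frequencies too. Added here is the change in zero-point energy, the energy that a molecule's vibrations keep even at absolute zero. A correction of -1.1 kcal/mol leads from 13.5 kcal/mol in electronic energy to 12.4 kcal/mol with zero-point energy. 114 reactions of the class are counted: their median correction is -0.7 kcal/mol, and four of five run from -1.0 kcal/mol to -0.5 kcal/mol. Among these reactions a correction of -0.7 kcal/mol brought the electronic barrier to the one with zero-point energy, within a margin of 0.3 kcal/mol, in at least four cases in five. Here: 12.8 kcal/mol with the median correction, 12.4 kcal/mol by the calculation: 0.4 kcal/mol apart, outside the margin. On the same geometries the more reliable ωB97M-V/def2-TZVP gives this step an electronic barrier of 25.8 kcal/mol.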